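What does this step do to the bonds of a methyl selenoxide with a pyridylethyl chain, and what barrier does it carry? In `C[Se@:6](=[O:8])[CH2:9][CH2:7]c1ccncc1`, the selenium Se6 bears a methyl group, the doubly bonded oxygen O8 and the methylene carbon C9, and it is drawn as a stereocentre. Next to C9 stands C7, a second methylene carbon, which bears H7, one further hydrogen and the pyridine ring. The ring is six-membered, with its nitrogen opposite the carbon that carries the chain. The reaction as drawn is `C[Se@:6](=[O:8])[CH2:9][CH2:7]c1ccncc1>>C[Se:6][OH:8].c1cc([CH:7]=[CH2:9])ccn1`. As drawn, from left to right, this step is a selenoxide syn elimination.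

In the reactant, O8 and H7 are joined through the chain of Se6, C9 and C7. H7-O8 forms, H7-C7 breaks and C9-Se6 breaks, so one bond forms and two break. C7-C9 rises to a double bond, and Se6-O8 drops to a single bond. The two hydrogens on C9, the methyl group on Se6 and the further hydrogen on C7 take no part in these changes, and no bond of the pyridine ring stands among them. Two separate molecules result. One is `[CH2:9]=[CH:7]c1ccncc1`, with the new double bond between C7, which bears the ring and one hydrogen, and the terminal C9. The other is `C[Se:6][OH:8]`, in which Se6 bears the methyl group and a hydroxyl group made of O8 and the former H7.

Gas phase, electronic energies, barriers from the reactant at its lowest located minimum; the geometries come from B3LYP-D3(BJ)/def2-SVP. This step's barrier is 22.4 kcal/mol at M06-2X/def2-TZVP and 23.3 kcal/mol at ωB97M-V/def2-TZVP: it moves by +0.9 kcal/mol. In its class, 64 steps computed alike, the same change comes to +0.8 kcal/mol in the median and to between +0.4 kcal/mol and +1.1 kcal/mol in eight of ten: this step lies inside that span. For a next step of this class computed alike: add the class's median to the barrier at M06-2X/def2-TZVP and allow for 0.4 kcal/mol: in eight of ten or more of these steps the sum lay that near the barrier at ωB97M-V/def2-TZVP. For this step the sum is 23.2 kcal/mol and the barrier at ωB97M-V/def2-TZVP 23.3 kcal/mol: 0.1 kcal/mol apart, within the allowance; with nothing added the two barriers lie 0.9 kcal/mol apart; this step is one of the 64 steps counted.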